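Question: in `O=[c:5]1[o:4][n:9][c:1](-[c:7]2ccc(-c3cccc(Cl)c3)cc2)[o:3]1>>O=[C:5]=[O:4].Clc1cccc(-c2cc[c:7]([N:9]=[C:1]=[O:3])cc2)c1`, which bonds have to be made and broken, and what does each labelled atom bear on either side of the arrow?

As drawn, from left to right, this step is a loss of carbon dioxide from a dioxazolone to an isocyanate (the Lossen type).

One bond has to be made, C7-N9, and three have to be broken: C7-C1, N9-O4 and C5-O3. The reactant, `O=[c:5]1[o:4][n:9][c:1](-[c:7]2ccc(-c3cccc(Cl)c3)cc2)[o:3]1`, holds a five-membered ring that runs through C5, O4, N9, C1 and O3 and back to C5. O3 bridges C1 and C5 by single bonds, and O4 bridges C5 and N9 in the same way. C5 is the carbonyl carbon of the ring: besides O3 and O4 it bears an unlabelled oxygen by a double bond, and this bond stays as drawn. N9 has two neighbours in the ring, O4 by a single bond and C1 by a double bond, and it bears no substituent. C1 has three neighbours: N9, O3 and C7. C7 is a carbon of a benzene ring, and the position para to C7 carries a second benzene ring with a chlorine at its meta position. No bond of that outer part changes, and none of its atoms has a label.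

The ring of the reactant is absent from both products. In `[O:3]=[C:1]=[N:9][c:7]1ccc(-c2cccc(Cl)c2)cc1`, the isocyanate, C7 bears N9, and C1-O3 rises to a double bond, which leaves C1 with two double bonds, one to N9 and one to O3. In `O=[C:5]=[O:4]`, O4-C5 rises to a double bond, and C5 bears O4 and its carbonyl oxygen.

B3LYP-D3(BJ)/def2-SVP for energies, geometries and harmonic frequencies alike, an ideal gas at 298.15 K and 1 atm; in this class one molecule passes through the saddle point, and barriers count from the reactant at its lowest located minimum.

The Gibbs free energy of activation is the electronic barrier plus the changes in zero-point energy and thermal enthalpy, plus the entropy term, which is minus the temperature times the change in entropy.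

In electronic energy 42.2 kcal/mol, in free energy 37.3 kcal/mol: this reaction's correction comes to -4.9 kcal/mol.

The entropy term alone comes to -2.4 kcal/mol: a single molecule keeps its translation and nearly all its rotation on the way to the saddle point.

233 reactions of the class are counted: their median correction is -4.2 kcal/mol, and four of five run from -4.8 kcal/mol to -3.7 kcal/mol; here it lies under that range.

Taking 4.2 kcal/mol off the electronic barrier of each of these reactions gave the one in free energy to within 0.6 kcal/mol in at least four cases in five: the margin to keep.

Here: 42.2 kcal/mol less 4.2 kcal/mol leaves 38.0 kcal/mol, against 37.3 kcal/mol computed: 0.7 kcal/mol apart, outside the margin.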